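A: Which atoms of this open-chain molecule meet when it closes to a ring, and what becomes of the bonds around them?

B: Start with the drawing, `C[C:8]#[N+:3][N-:5]/[C:6](C)=[N:4]/c1cccc(F)c1>>C[c:8]1[n:3][n:5][c:6](C)[n:4]1-c1cccc(F)c1`. The step drawn here, read from left to right, is a ring closure of an N-imidoyl nitrile imine to a 4H-1,2,4-triazole. On the left, C8 stands at one end of the chain and carries a methyl group. A triple bond joins it to N3, which bears the formal positive charge, and the formal negative charge stands on N5. The reactant is neutral overall, with its nitrile imine unit attached through N5 to the imidoyl carbon C6. C6 carries a second methyl group and is joined to N5 by a single bond and to N4 by a double bond. N4, at the other end of the chain, carries a fluorophenyl group, with the fluorine meta to N4.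

On the right stands a neutral triazole with a five-membered ring. One bond is new on the product side: C8-N4, which joins the two ends of the chain and closes the ring. No bond breaks. N5-C6 rises to a double bond, and C6-N4 drops to a single bond. C8-N3, drawn triple on the left, is drawn double on the right. Neither N3 nor N5 bears a formal charge in the drawn product.

Both reaction energies are taken between the reactant and the product, each at its lowest located minimum, the reactant side's energy being taken off the product side's; the geometries, the harmonic frequencies and the energies all come from one level, B3LYP-D3(BJ)/def2-SVP in the gas phase; the class is one in which one molecule becomes another; 298.15 K, every species an ideal gas at 1 atm. This step's reaction energy: -50.5 kcal/mol in electronic energy, -45.7 kcal/mol in free energy; the correction is +4.8 kcal/mol. Of this correction +1.2 kcal/mol is zero-point energy and thermal enthalpy and +3.6 kcal/mol the entropy term. Across all classes, over 14,077 computed steps in which one molecule becomes another (none larger than 26 non-hydrogen atoms), the middle one of the corrections is 0.0 kcal/mol; four in five stay between -1.7 kcal/mol and +2.8 kcal/mol; for a step whose class is not counted, that gives: the electronic reaction energy as it stands, margin 2.8 kcal/mol. For the 33 steps counted in this class alone the correction has a median of +4.6 kcal/mol and spans +4.1 kcal/mol to +6.1 kcal/mol in four cases of five; the step told here stands inside that range. The class's rule gives a further step's reaction energy in free energy as its electronic reaction energy plus 4.6 kcal/mol, give or take 1.5 kcal/mol, as far as that range reaches from the median; a margin here is on the correction alone, not on the reaction energy's own accuracy. Here the rule by the count of molecules leaves -50.5 kcal/mol as it stands, and the calculation gives -45.7 kcal/mol: a gap of 4.8 kcal/mol, outside that rule's margin of 2.8 kcal/mol. The class's rule yields -50.5 kcal/mol plus 4.6 kcal/mol, that is -45.9 kcal/mol, and leaves 0.2 kcal/mol to the computed -45.7 kcal/mol: inside the class's margin of 1.5 kcal/mol; the nearer estimate is the class's. With the geometries unchanged, a better level, ωB97M-V/def2-TZVP, gives this step an electronic reaction energy of -57.6 kcal/mol.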